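The methyl member: `CO[C:3]([O:6][C@H:2](C)[CH:4]=[CH2:9])=[CH2:8]>>CO[C:3](=[O:6])[CH2:8][CH2:9]/[CH:4]=[CH:2]/C`

The trifluoromethyl member: `CO[C:3]([O:6][C@H:2](C(F)(F)F)[CH:4]=[CH2:9])=[CH2:8]>>CO[C:3](=[O:6])[CH2:8][CH2:9]/[CH:4]=[CH:2]/C(F)(F)F`

The two reactions shown share their class: either one, taken from left to right as drawn, is a Claisen-type [3,3]-sigmatropic rearrangement of an allyl vinyl or allyl aryl ether, sulfide or amine.

Both members share one chain of six atoms on the left-hand side, C8, C3, O6, C2, C4 and C9, and C3 carries a methoxy group in each. That left-hand side is an allyl vinyl ether: the methylene end C8 is double-bonded to C3, O6 links C3 to C2, and C2 bears the vinyl unit of C4 and C9. The right-hand side of each member is an open-chain ester, with the chain running from C3 through C8, C9 and C4 to C2. The right-hand side has a new bond, C8-C9, which the left-hand side lacks, and the bond O6-C2 is gone. C3-O6 rises to a double bond and C2-C4 rises to a double bond, while C8-C3 drops to a single bond and C4-C9 drops to a single bond. The one changed group stands on C2: a methyl group in the methyl member, a trifluoromethyl group in the trifluoromethyl member. On the left-hand side, the group stands on the carbon that holds O6; on the right-hand side, it stands on that same carbon, an end of the C2-C4 double bond.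

The reaction energies compared are electronic ones, for the gas phase; both reaction energies are defined alike: the difference between the reactant and the product, each at its lowest located minimum, with the left-hand side subtracted; a difference of 1.0 kcal/mol or less is too close to call; above that, the lower reaction energy is the more negative or less positive one; the structures of reactants and products were optimised once, at B3LYP-D3(BJ)/def2-SVP, and both levels use them.

The reaction energies at B3LYP/def2-SVP are -36.5 kcal/mol (the methyl member) and -38.5 kcal/mol (the trifluoromethyl member); the difference comes to 2.0 kcal/mol, and the lower value belongs to the trifluoromethyl member.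

At B3LYP-D3(BJ)/def2-SVP the methyl member shows a reaction energy of -36.1 kcal/mol, the trifluoromethyl member one of -38.8 kcal/mol: the trifluoromethyl member is lower in reaction energy by 2.7 kcal/mol.

Subtracting the methyl member's reaction energy from the trifluoromethyl member's gives the energy of a formal exchange: the trifluoromethyl member's reaction forwards, the methyl member's backwards.

As the level changes, the methyl member's reaction energy shifts by +0.4 kcal/mol, the trifluoromethyl member's by -0.3 kcal/mol; that takes the difference from -2.0 kcal/mol to -2.7 kcal/mol: a change of 0.7 kcal/mol.

The count for this class covers 1,479 pairs built from 1,517 reactions: 0.7 kcal/mol is the median size of a difference's change, 1.5 kcal/mol that of a reaction energy's shift; in eight pairs out of ten the change is 1.5 kcal/mol or less; a lower member is named at B3LYP/def2-SVP in 1,088 pairs; at B3LYP-D3(BJ)/def2-SVP that member stays lower in 931, gives way in 5, and the call is too close in 152; that count includes this pair.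

Looking ahead to the next pair of this class, take the difference as it stands at B3LYP/def2-SVP and use that value at B3LYP-D3(BJ)/def2-SVP: eight pairs out of ten stay within 1.5 kcal/mol; the ranking is kept in 931 of 1,088 ranked pairs; one reaction energy alone shifts by 1.5 kcal/mol in the median, at least double the 0.7 kcal/mol of a difference; agreement between the two settings is counted; the accuracy of either level is a separate matter.

This pair: a change of 0.7 kcal/mol in the difference, within the 1.5 kcal/mol that covers eight pairs in ten; and the trifluoromethyl member keeps the lower reaction energy from B3LYP/def2-SVP to B3LYP-D3(BJ)/def2-SVP.

How often such an estimate holds was counted on some computed cases of the class; for further cases it may hold less often.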